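`C[CH2:3][OH:1].CC(C)(C)[C:2](C(F)(F)F)=[O:9]>>C[CH:3]=[O:1].CC(C)(C)[C@@H:2](C(F)(F)F)[OH:9]`

`C[CH2:3][OH:1].FC(F)(F)[C:2](C1OCCO1)=[O:9]>>C[CH:3]=[O:1].FC(F)(F)[C@H:2](C1OCCO1)[OH:9]`

As drawn, from left to right, either reaction is an uncatalysed transfer of two hydrogens from an alcohol to a carbonyl group.

Both reactions start from ethanol and a ketone whose carbonyl carbon, C2, carries a trifluoromethyl group. In ethanol, C3 is the carbon that holds the hydroxyl group, O1 is the hydroxyl oxygen, H1 is the hydroxyl hydrogen, and H3 is one of the two hydrogens on C3. The ketone's carbonyl oxygen is O9. In the tert-butyl member and the 1,3-dioxolan-2-yl member alike, H3 passes from carbon to carbon: H3-C3 breaks and H3-C2 forms. H1 passes from oxygen to oxygen: O1-H1 breaks and H1-O9 forms. C3-O1 rises to a double bond, and C2-O9 drops to a single bond. The one group that changes is the other substituent on C2, an atom that takes up a new bond. In the tert-butyl member it is a tert-butyl group, a central carbon bearing three methyl groups. In the 1,3-dioxolan-2-yl member it is a five-membered ring of three carbons and two oxygens. The ring carbon between the two oxygens is the atom bonded to C2. Ethanol ends up as acetaldehyde, and each ketone ends up as a secondary alcohol with the former H3 on C2 and the former H1 on O9.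

Which barrier is the lower is said only for gaps over 1.0 kcal/mol; each structure is optimised at B3LYP-D3(BJ)/def2-SVP, and the harmonic frequencies are computed on it at the same level; the two barriers have one kind of zero: the separated molecules; the barriers are told at B3LYP-D3(BJ)/def2-SVP, in the gas phase, all of them; to get the zero-point-corrected energy, the harmonic vibrations' zero-point energy is added to the electronic energy.

In electronic energy the calculation gives 15.3 kcal/mol for the tert-butyl member and 10.0 kcal/mol for the 1,3-dioxolan-2-yl member: the two lie 5.3 kcal/mol apart, and the 1,3-dioxolan-2-yl member has the lower barrier.

In the zero-point-corrected energy the barrier is 12.3 kcal/mol for the tert-butyl member and 7.3 kcal/mol for the 1,3-dioxolan-2-yl member; the gap is 5.0 kcal/mol, and the lower barrier is the 1,3-dioxolan-2-yl member's.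

The barriers move by -3.0 kcal/mol for the tert-butyl member and by -2.7 kcal/mol for the 1,3-dioxolan-2-yl member between electronic energy and the zero-point-corrected energy; the gap, the 1,3-dioxolan-2-yl member's barrier less the tert-butyl member's, goes from -5.3 kcal/mol to -5.0 kcal/mol: a move of 0.3 kcal/mol.

Across 250 counted pairs of 226 reactions in this class, the same change of the kind of energy moves a barrier by 2.5 kcal/mol in the median and a pair's gap by 0.2 kcal/mol, sizes without sign; eight of ten gaps move by 0.3 kcal/mol or less; counted over the 136 pairs whose gap is called in electronic energy: the same order in the zero-point-corrected energy in 118, the other order in none, too close to call in 18; the count holds this pair too.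

If a further pair of this class is in question, the gap in electronic energy carries over to the zero-point-corrected energy as it is, within 0.3 kcal/mol in eight cases of ten; against a gap's 0.2 kcal/mol, a barrier's own median move is 2.5 kcal/mol: twice as much or more; what is counted is how the change of the kind of energy carries through a pair, not the error of the harmonic treatment.

For this pair the gap's move is 0.3 kcal/mol: within the 0.3 kcal/mol of eight in ten; the order of the two holds, with the 1,3-dioxolan-2-yl member the lower in electronic energy as in the zero-point-corrected energy.

How often such an estimate holds was counted on some computed cases of the class; for further cases it may hold less often.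

The electronic barriers are better taken from ωB97M-V/def2-TZVP, which on the same geometries gives 24.9 kcal/mol for the tert-butyl member and 20.1 kcal/mol for the 1,3-dioxolan-2-yl member.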